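What did the forecaster think on seeing `[O-]c1cc(C(F)(F)F)nc(C[S@+:7](C(c2ccccc2)c2ccccc2)[O-:9])n1.c1c(ccc(c1)F)[CH2:8][Br:6]>>[O-]c1cc(C(F)(F)F)nc(C[S@+:7](C(c2ccccc2)c2ccccc2)[O:9][CH2:8]c2ccc(F)cc2)n1.[Br-:6]`? It reasoned that O9 would attack C8 from the back while bromide left.

How easy should that attack be? The forecaster reasoned that charge would move from the ring region to the departing bromide. It argued that the negative charge on the ring would help. It thought that the ring would raise the donor power of O9 through the methylene link. It also thought that the trifluoromethyl group would drain some of this charge. The sulfur-oxygen unit was expected to be only a modest nucleophile. The forecaster judged that the aryl ring at C8 would stabilise a cation-like transition state. The forecaster assumed a free-energy cost for bringing the two reactants together, and it weighed that cost against the help from the ring.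

How far should the bonds have changed at the saddle point? The forecaster judged the products unfavourable, so it expected a late and loose transition state. It expected C8-Br6 to be stretched well beyond its normal length. It expected O9-C8 to stay clearly longer than its final length.

What is the step, as the structures show it? In the reactants, S7 carries O9 and C8 carries Br6. In the products, O9 is bonded to C8 and bromide stands alone as an anion. The O9-C8 bond forms and the C8-Br6 bond breaks.

As drawn, the step is an SN2 attack on an alkyl halide by an anion.

The source of structures and energies is OrbMol v2 (a neural network potential). For the energies, gas-phase free energy (low modes treated after Grimme, at 298 K and 1 atm) is meant, counted from the separate molecules, unless said otherwise.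

How high does the barrier lie? The computation returns a barrier that comes to 26.8 kcal/mol. The blind forecast of 23.0 kcal/mol for the barrier lay 3.8 kcal/mol too low. One starting conformer stands behind the barrier.

And the two sides of the reaction as drawn? They stand apart by a reaction energy that comes to 30.2 kcal/mol between the separate, relaxed molecules of both sides.

How much bonding is there at the transition state? GFN2-xTB supplied the Wiberg bond orders and the charges. The optimised structure carries an O9-C8 bond order of 0.40 at the saddle, a C8-Br6 bond order of 0.37 and an S7-O9 bond order of 1.47.

What of the bond to bromine? The reactant has C8-Br6 of length 1.98 Å at the reactant end, and the saddle point has C8-Br6 measuring 2.67 Å at the saddle point. The guess of 2.50 Å for C8-Br6 proved 0.17 Å too short.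

What of the bond to oxygen? The product has an O9-C8 length of 1.43 Å at the product end of the path, and the saddle point has O9-C8 at 1.87 Å at the saddle. The guess of 2.02 Å for O9-C8 lay 0.15 Å too long. The potential imitates ωB97M-V/def2-TZVPD.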